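I read what is drawn: `COC(=O)C[N+:4](=[CH2:2])[O-:9].CC/[CH:8]=[CH:7]/C>>CC[C@H:8]1[O:9][N:4](CC(=O)OC)[CH2:2][C@@H:7]1C`. C2 carries two hydrogens and nothing else. Its neighbour N4 also bears O9 and a methylene that leads on to the ester group. On the other partner, C7 bears a methyl group and C8 bears an ethyl group. Nothing else sits on those two carbons apart from one hydrogen each.

The step drawn here, read from left to right, is a 1,3-dipolar cycloaddition of a nitrone to an alkene.

C2-C7 forms and O9-C8 forms. C2-N4 drops to a single bond, and C7-C8 drops to a single bond. The product holds C8, O9, N4, C2 and C7 in a ring of five atoms.

How high is the climb, and where does the step end? I turn to the forecaster's reasoning for both.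

The forecaster reasoned that the ester group would pull only mildly on the dipole. It reasoned that the alkene would offer no activating group. The forecaster argued that an alkyl group on each alkene carbon would lift the barrier a little above that of a terminal alkene. The forecaster concluded that the barrier should be typical of nitrone additions to unactivated internal alkenes. The forecaster reasoned that trading two pi bonds for two sigma bonds should make the step strongly downhill. It expected the weak nitrogen-oxygen bond kept in the ring to take back some of that energy. It thought the methyl and ethyl groups on neighbouring ring carbons would cost little.

Now I need numbers. What follows is electronic energy at ωB97M-V/def2-TZVP on geometries from B3LYP-D3(BJ)/def2-SVP in the gas phase, with each barrier counted from the separated molecules, wherever nothing else is named. The path computed for this step runs through the exo saddle point, though the endo one is lower in energy.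

The saddle point stands at a barrier of 13.8 kcal/mol at ωB97M-V/def2-TZVP//B3LYP-D3(BJ)/def2-SVP in the gas phase, in electronic energy, above the separated molecules. The blind forecast of 16.0 kcal/mol for the barrier in electronic energy above the separated molecules at ωB97M-V/def2-TZVP//B3LYP-D3(BJ)/def2-SVP in the gas phase proved 2.2 kcal/mol too high.

Next I hold the structures still and change the method. One set of structures, the saddle point and the minima on both sides as optimised at B3LYP-D3(BJ)/def2-SVP, gives a barrier in electronic energy above the separated molecules in the gas phase of 8.1 kcal/mol at B3LYP-D3(BJ)/def2-SVP, 15.4 kcal/mol at B3LYP/6-31G(d), 13.2 kcal/mol at B3LYP-D3(BJ)/def2-TZVP, 10.7 kcal/mol at ωB97X-D/def2-SVP and 13.8 kcal/mol at ωB97M-V/def2-TZVP.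

I set the others against the method that made the geometries. From B3LYP-D3(BJ)/def2-SVP to B3LYP/6-31G(d)//B3LYP-D3(BJ)/def2-SVP the barrier, counted from the separated molecules, rises by 7.3 kcal/mol; both barriers are in electronic energy in the gas phase. Then, from B3LYP-D3(BJ)/def2-SVP to B3LYP-D3(BJ)/def2-TZVP//B3LYP-D3(BJ)/def2-SVP the barrier, counted from the separated molecules, rises by 5.1 kcal/mol; both barriers are in electronic energy in the gas phase. The third comparison runs the same way: from B3LYP-D3(BJ)/def2-SVP to ωB97X-D/def2-SVP//B3LYP-D3(BJ)/def2-SVP the barrier, counted from the separated molecules, rises by 2.6 kcal/mol; both barriers are in electronic energy in the gas phase.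

Last comes the medium around the molecules. Going from the gas phase to a conductor-like polarizable continuum model of acetonitrile at B3LYP-D3(BJ)/def2-SVP, in electronic energy, raises the barrier, counted from the separated molecules, by 3.7 kcal/mol. With the solvent kept and the model changed, going from the gas phase to the SMD (solvation model based on density) continuum model of acetonitrile at B3LYP-D3(BJ)/def2-SVP, in electronic energy, raises the barrier, counted from the separated molecules, by 3.7 kcal/mol. Then I switch the solvent: going from the gas phase to a conductor-like polarizable continuum model of toluene at B3LYP-D3(BJ)/def2-SVP, in electronic energy, raises the barrier, counted from the separated molecules, by 1.9 kcal/mol. Once more I change the model: going from the gas phase to the SMD (solvation model based on density) continuum model of toluene at B3LYP-D3(BJ)/def2-SVP, in electronic energy, raises the barrier, counted from the separated molecules, by 2.5 kcal/mol.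

Where does the step lead? The product side lies at a reaction energy of -38.4 kcal/mol at ωB97M-V/def2-TZVP//B3LYP-D3(BJ)/def2-SVP in the gas phase, in electronic energy, between the separate, relaxed molecules of the two sides. The blind forecast of -31.0 kcal/mol for the reaction energy in electronic energy between the separate, relaxed molecules of the two sides at ωB97M-V/def2-TZVP//B3LYP-D3(BJ)/def2-SVP in the gas phase proved 7.4 kcal/mol too high. The path ends with a reaction energy of -32.8 kcal/mol at ωB97M-V/def2-TZVP//B3LYP-D3(BJ)/def2-SVP in the gas phase, in electronic energy, between the minima at the two ends of the path. The geometry's own method has a reaction energy of -26.7 kcal/mol at B3LYP-D3(BJ)/def2-SVP in the gas phase, in electronic energy, between the minima at the two ends of the path.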